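Notes to self: the bonds that form or break come before anything else.

The first reaction as drawn: `[H]/N=[C:1](\[O:5]C)[CH:8](C)[C:2]#C>>C[CH:8]=[C:1]=N.C#[C:2][O:5]C`. One bond forms, O5-C2, and two break, C8-C2 and C1-O5. C8-C1 rises to a double bond. The imine double bond and the triple bond are drawn on both sides of the arrow. No bond to hydrogen is on this list.

What the molecule is: an imidate. C1 carries the imine nitrogen with its hydrogen, the methoxy group through O5, and C8. C8 is a branch point: it holds a methyl group, one hydrogen and the ethynyl group, which is attached through C2. Read as a movement, the methoxy group goes from C1 over to C2, and the ethynyl group comes away from C8 in the same step. C8, C1, O5 and C2 are the reacting atoms, and they form a ring of four atoms at the transition state. What stands at the end is a ketenimine, with C8 double-bonded to C1 and C1 double-bonded to the nitrogen, and methoxyacetylene, where O5 sits on C2. C8 still has its methyl group and its hydrogen. New in the drawing are the cumulated double bonds and an oxygen directly on an alkyne carbon. Hydrogens here sit on the nitrogen, on C8, on the two methyl groups and on the terminal alkyne carbon, and each stays on its atom from one side of the arrow to the other.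

The second reaction as drawn: `C[CH:6](O)CC(N)(N)[C:12](=O)[OH:7]>>C[C:6]1(O)CC(N)(N)[C:12]1=O.[OH2:7]`. Two bonds form, C6-C12 and O7-H6, and two break, C6-H6 and C12-O7.

The reactant is an open chain with a carboxylic acid group at one end: C12 carries the carbonyl oxygen and the hydroxyl oxygen O7. Next to C12 stands a carbon with two amino groups, then a methylene, then C6, which carries a hydroxyl group, a methyl group and H6. Put as a movement, O7 leaves C12, H6 leaves C6 and lands on O7, and C6 bonds to C12. C6, C12, O7 and H6 are the reacting atoms, and at the transition state they form a ring of four atoms. Out come water, made of O7 with its own hydrogen and the former H6, and a cyclobutanone. The ring of the ketone holds four carbons: C6, the methylene, the diamino carbon and C12. C12 keeps its carbonyl oxygen and C6 keeps its hydroxyl and methyl groups, so the ketone carbon and the alcohol carbon end up as ring neighbours. Hydrogens here sit on the methyl group, the methylene, C6, both amino groups and both hydroxyl groups. Of all these, H6 alone changes its partner.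

Side by side, the drawings share a few things. In both, the reacting atoms form a ring of four atoms at the transition state, and in both a carbon loses a bond to an oxygen. They part on plenty. The first reaction breaks a carbon-carbon bond, and the second reaction makes one. The first reaction hands a whole methoxy group from one carbon to another, while the oxygen leaving the acid group in the second reaction becomes part of a water molecule. The second reaction builds a ring, and the products of the first reaction are open chains. The first reactant carries an imine, a methoxy group and an alkyne, the second an acid group, two amino groups and an alcohol.

Going by the named atoms, in the second reaction a hydrogen is among the atoms whose bonds form or break, in the first reaction none is; both start from one molecule and end as more than one; the two are paired because their electronic barriers lie within 5.0 kcal/mol, their heavy atoms within three, they share no molecule and are not of one class.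

Each barrier is counted from the minimum at the reactant end of the path; all stand at ωB97M-V/def2-TZVP on geometries from B3LYP-D3(BJ)/def2-SVP in the gas phase. Temperature 298.15 K; zero-point and thermal terms from a frequency calculation at B3LYP-D3(BJ)/def2-SVP.

The barrier of the first reaction, kind by kind, in kcal/mol: 86.9 (electronic energy), 83.4 (with zero-point energy), 83.4 (enthalpy), 83.8 (free energy, harmonic, 1 atm), 83.6 (free energy, low modes after Grimme, 1 M). For the second reaction, in kcal/mol: 90.7 in electronic energy, 85.5 with zero-point energy, 85.5 as an enthalpy, 86.0 as a free energy (harmonic, 1 atm), 85.7 as a free energy (low modes after Grimme, 1 M).

Moving the standard state from 1 atm to 1 M leaves both free-energy barriers as they are: in each reaction one species goes in and one saddle point comes out. Apart from the standard state, the last step moves the first reaction's barrier by -0.2 and the second's by -0.3 kcal/mol: the low modes' treatment after Grimme.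

The second reaction's barrier is the higher in both: by 3.8 kcal/mol in electronic energy and by 2.1 kcal/mol in free energy (low modes after Grimme, 1 M), a gap narrower by 1.7 kcal/mol. Zero-point energy gives +1.7, the step to enthalpy 0.0, the step to free energy -0.1 and the last step +0.1 kcal/mol to the first reaction's barrier less the second's; a plus raises the first reaction's barrier against the second's. No other step moves the gap as far as zero-point energy does; among pairs of this kind (a hydrogen at the changing bonds in one reaction alone; both from one molecule to more than one) chosen as this one is, computed alike, in which one step leads at all, it is that step in 81 of every 100. Adding zero-point energy moves the second reaction's barrier by -5.2 and the first reaction's by -3.5 kcal/mol: the second reaction's step is the lower.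

C6-H6 sits on the carbon bearing the methyl and hydroxyl groups, with the methylene and the diamino carbon between that carbon and C12.

As drawn, the first reaction starts with nine bonds to hydrogen, the second with twelve. The first reaction has nine modes above 2,500 cm-1 in the reactant and nine at the saddle point; the second has twelve and eleven; in both the first count equals the number of bonds to hydrogen atoms; the second reaction has one such mode fewer at its saddle point and one bond to hydrogen that breaks, C6-H6; the first reaction has none fewer and none that breaks. The modes above 2,500 cm-1 move the first reaction's barrier by -0.4 and the second's by -4.4 kcal/mol: the second reaction's part is the lower; all other modes together move the first's by -3.1 and the second's by -0.8 kcal/mol. The zero-point step is the lower where a hydrogen is among the atoms whose bonds form or break, as in 82 of 100 pairs of this kind; here every pair of the kind is counted, whichever step leads, and only the two zero-point steps are compared. In the second reaction one stretch of a bond to hydrogen, a mode above 2,500 cm-1, is there in the reactant and not at the saddle point: that of the bond that breaks; its zero-point energy comes off the barrier; the modes above 2,500 cm-1 put 4.0 kcal/mol between the two zero-point steps, and all other modes together close 2.3 kcal/mol of that gap again.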